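In `COC(=O)[C:8](C)=[N+:6]=[N-:3].N#C[C:2]#[CH:1]>>COC(=O)[C@:8]1(C)[N:6]=[N:3][CH:1]=[C:2]1C#N`, as drawn, an ester group and a methyl group sit on C8 of the diazo compound, and a cyano group sits on C2 of the alkyne, with C1 bearing a hydrogen. As drawn, from left to right, this step is a 1,3-dipolar cycloaddition of a diazo compound to an alkyne.

The diazo compound, `COC(=O)[C:8](C)=[N+:6]=[N-:3]`, is a chain of C8, N6 and N3, with a double bond C8-N6 and a double bond N6-N3. N6 carries a formal positive charge and the terminal atom N3 a formal negative charge. C8 bears no hydrogen: its two substituents are the methyl group and the carbonyl carbon of the ester group, which ends in a methoxy group. The alkyne, `[CH:1]#[C:2]C#N`, has a triple bond C2-C1 joined through C2 to the carbon of the cyano group, and C1 is its terminal carbon. The bonds inside the ester group, the methyl group and the cyano group are drawn alike on both sides of the arrow.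

Two bonds form: C8-C2 joins the substituted carbon of the diazo compound to the cyano-bearing alkyne carbon, and N3-C1 joins the terminal nitrogen to the hydrogen-bearing alkyne carbon. C8-N6 drops to a single bond, and C2-C1 drops from a triple to a double bond. N6-N3 is drawn as a double bond in both the reactant and the product.

The product, `COC(=O)[C@:8]1(C)[N:6]=[N:3][CH:1]=[C:2]1C#N`, holds a new five-membered ring and no formal charges. C8 is now a drawn stereocentre, bearing the ester group, the methyl group, N6 and C2.

Geometries from B3LYP-D3(BJ)/def2-SVP; on them electronic energies in the gas phase, barriers from the separated molecules. +2.7 kcal/mol: by so much this step's barrier moves from B3LYP-D3(BJ)/def2-SVP, 10.4 kcal/mol, to B3LYP-D3(BJ)/def2-TZVP, 13.1 kcal/mol. The 226 steps of its class computed alike show +2.8 kcal/mol in the median for that change, eight of ten between +1.8 kcal/mol and +4.6 kcal/mol: this step lies inside that span. The barrier at B3LYP-D3(BJ)/def2-SVP with the class's median added came within 1.8 kcal/mol of the barrier at B3LYP-D3(BJ)/def2-TZVP in eight of ten or more of these steps: allow for as much on a next step of the class. This step's own sum, 13.2 kcal/mol, misses its barrier at B3LYP-D3(BJ)/def2-TZVP by 0.1 kcal/mol: within the allowance.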